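Study notes, one step, forecast first and calculation second. The forecaster could see the structures, the bonds that change, the level, the medium and what was asked; it could see no number of the calculation. The reaction as drawn: `Cc1nc([C:7](=O)[O-:6])c(c2C(=O)N(C(=O)c12)Cc1ccccc1)N.[Br:5][CH2:4]c1ccc(cc1)F>>c12c(C(N(Cc3ccccc3)C2=O)=O)c(C)nc([C:7](=O)[O:6][CH2:4]c2ccc(cc2)F)c1N.[Br-:5]`. What happens here is an SN2 attack on an alkyl halide by a carboxylate. The substrate carries its carboxylate on the pyridine ring, on the carbon next to the one bearing the amino group, and an imide ring is fused to the pyridine. In the drawing O6-C4 forms and C4-Br5 breaks, which leaves bromide as the anion.

The forecaster pictured a backside attack of O6 on C4 in a single step. It reasoned that this carboxylate would be a weaker nucleophile than a simple one, since the pyridine ring and the imide group would spread its charge. The forecaster thought that the neighbouring amino group would hold the carboxylate oxygens back. It concluded that the barrier for this anion should lie toward the upper part of the range for such attacks. The forecaster expected a transition state near central, since this carboxylate should be not far from bromide in anion stability. It reasoned that the benzylic site would keep both distances fairly long. C4-Br5 should be clearly stretched at the saddle point, and O6-C4 should stand well beyond its final length.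

Now the calculation. The neural network potential OrbMol v2 gave the structures and energies. The measure is gas-phase electronic energy, from the partners' complex, where nothing else is named. How high is the step? The saddle point stands at a barrier of 18.9 kcal/mol. The blind guess of 15.0 kcal/mol for the barrier lay 3.9 kcal/mol too low. The path began from one initial conformer.

Next, the shape of the saddle point and what its bonds look like. GFN2-xTB provided charges and Wiberg bond orders. The computed structure has an angle O6-C4-Br5 of 167° in the transition structure. Between the two partners, the substrate has given up charge at the saddle point, and the fluorobenzyl bromide has taken up charge at the transition state. Around the attacking oxygen, the calculation yields a C7-O6 bond order of 1.32 in the transition structure beside an O6-C4 bond order of 0.40. On the bromide side, the saddle point has a C4-Br5 bond order of 0.37.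

Then the distances, taking the forming bond to begin with. The product shows O6-C4 of length 1.45 Å at the path's product end, and the saddle point shows an O6-C4 separation of 1.91 Å at the transition state. The forecast of 2.02 Å for O6-C4 lay 0.11 Å too long. On the departing side, the reactant shows a C4-Br5 separation of 1.98 Å at the start of the path, and the saddle point shows C4-Br5 of length 2.64 Å at the saddle. The guess of 2.38 Å for C4-Br5 lay 0.26 Å too short. The potential was fitted to ωB97M-V in def2-TZVPD.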